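Question: how long does the ring closure `C[C:5](/[N:3]=[CH:1]\C)=[C:4](N)N>>C[C:5]1=[N:3][CH:1](C)[C:4]1(N)N` take once its free-energy barrier is turned into a rate constant and a half-life?

Read the structures as drawn. In the open chain `C[C:5](/[N:3]=[CH:1]\C)=[C:4](N)N`, C4 bears two amino groups and is joined to C5 by a double bond. C5 carries a methyl group and is bonded to N3. N3 is joined by a double bond to C1, which holds one hydrogen and a methyl group. In `C[C:5]1=[N:3][CH:1](C)[C:4]1(N)N` a ring of four atoms has closed. The C4-C1 bond forms, C4-C5 drops to a single bond, C5-N3 rises to a double bond, and C1-N3 drops to a single bond. At the transition state the reacting atoms form a ring of four atoms.

How high is the barrier, and what does it come to in time? For the convention, energies are given in free energy (low modes after Grimme, 1 M) at ωB97M-V/def2-TZVP//B3LYP-D3(BJ)/def2-SVP in the gas phase, unless something else is named, and a barrier is counted from the minimum at the reactant end of the path. For this closure the calculation finds a barrier in free energy (low modes after Grimme, 1 M) above the minimum at the reactant end of the path at ωB97M-V/def2-TZVP//B3LYP-D3(BJ)/def2-SVP in the gas phase that comes to 42.0 kcal/mol.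

A rate constant here is what transition state theory gives for such a barrier at one temperature, for the gas phase. A half-life is the time after which half of the starting molecules are left at that rate constant. Applied to this step, the theory gives an Eyring rate constant of 2.3 x 10^-11 s-1 at 393 K (120 °C), from the free energy (low modes after Grimme, 1 M) barrier carried to that temperature. That rate constant yields a half-life of 941.5 y at 393 K (120 °C), from the free energy (low modes after Grimme, 1 M) barrier carried to that temperature. Such a time is measured in centuries, many times a working life. Both numbers are model values and carry this caution.

None of these times is sharper than the barrier behind it, and a barrier at this level may be off by 3 to 5 kcal/mol, which at room temperature is a factor of about 160 to 4,600 in rate.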